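The bonds to be made and broken in `C[S@:4](=[O:2])[C:7](C)(C)[CH2:1]Cc1ccco1>>C[S:4][OH:2].C[C:7](C)=[CH:1]Cc1ccco1` are three: H1-O2 forms, while H1-C1 and C7-S4 break. As drawn, from left to right, this step is a sulfoxide syn elimination. The reactant `C[S@:4](=[O:2])[C:7](C)(C)[CH2:1]Cc1ccco1` is a chiral sulfoxide, with S4 as its stereocentre. S4 carries a methyl group, the doubly bonded O2 and the carbon C7. C7 bears two methyl groups besides S4 and C1, and it has no hydrogen. C1 is a methylene carbon: it bears H1, a second hydrogen and a further methylene group. That group links the chain to a furan ring, at the ring carbon next to the ring oxygen. In the product `C[S:4][OH:2]`, O2 bears the former H1 and is singly bonded to S4, whose other partner is its methyl group. In the product `C[C:7](C)=[CH:1]Cc1ccco1`, C1-C7 rises to a double bond, with C7 bearing two methyl groups and C1 bearing one hydrogen and the methylene group on the furan ring. On geometries from B3LYP-D3(BJ)/def2-SVP throughout: electronic energies in the gas phase, with barriers from the reactant at its lowest located minimum. At B3LYP-D3(BJ)/def2-SVP this step's barrier is 22.9 kcal/mol, at ωB97M-V/def2-TZVP 33.9 kcal/mol: a move by +11.0 kcal/mol. Of its class 121 steps are computed alike: for them that move has a median of +12.1 kcal/mol, and eight of ten lie between +10.0 kcal/mol and +14.5 kcal/mol: this step lies inside that span. Take the barrier at B3LYP-D3(BJ)/def2-SVP of a next step computed alike and add the median of its class; the barrier at ωB97M-V/def2-TZVP should lie within 2.4 kcal/mol of that: for eight of ten or more of the counted steps the allowance was enough. If nothing is added, this step's barrier at B3LYP-D3(BJ)/def2-SVP is 11.0 kcal/mol off the one at ωB97M-V/def2-TZVP; the median puts the sum at 35.0 kcal/mol, a distance of 1.1 kcal/mol: within the allowance. This step belongs to the 121 steps counted.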